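Here is the reaction, with the bonds that have to change in `CC[S@:8](=O)[O:1][CH2:3][C:4]#[C:6]c1ccccc1Cl>>CC[S:8](=O)(=[O:1])[C:6](c1ccccc1Cl)=[C:4]=[CH2:3]`: C6-S8 forms and C3-O1 breaks. The step drawn here, read from left to right, is a [2,3] rearrangement of a propargyl sulfinate to an allenyl sulfone.

Read the left side with me. What is S8 holding? An ethyl group, a doubly bonded oxygen, and O1. O1 is bonded to the methylene carbon C3, C3 is bonded to C4, and C4 is triply bonded to C6. C6 carries a benzene ring with chlorine on the ring carbon next to the point of attachment. Now the right side. What has changed at sulfur? S8 keeps its ethyl group and its doubly bonded oxygen, and it now holds C6 as well. O1-S8 rises to a double bond. And the carbon chain? C4-C3 rises to a double bond, and the triple bond C6-C4 becomes a double bond. The three carbons C3, C4 and C6 make up an allene on the right.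

At the saddle point, the reacting atoms S8, O1, C3, C4 and C6 form a ring of five atoms. That saddle point and the minima on both sides were optimised at B3LYP-D3(BJ)/def2-SVP in the gas phase. The other three levels in this case, B3LYP-D3(BJ)/6-31G(d), B3LYP-D3(BJ)/def2-TZVP and ωB97X-D/def2-SVP, are single points on those same structures.

So what is open? How high is this barrier at each level? How far apart do the levels put it? And where does the product lie at each one? One convention before any number: what follows is electronic energy at B3LYP-D3(BJ)/def2-SVP in the gas phase, with each barrier counted from the reactant at its lowest located minimum, wherever nothing else is named.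

Take the shifts before the barriers. Begin with a change of basis set: from B3LYP-D3(BJ)/def2-SVP to B3LYP-D3(BJ)/6-31G(d)//B3LYP-D3(BJ)/def2-SVP the barrier, counted from the reactant at its lowest located minimum, falls by 2.9 kcal/mol; both barriers are in electronic energy in the gas phase. Stay with the same functional and change the basis set again: from B3LYP-D3(BJ)/def2-SVP to B3LYP-D3(BJ)/def2-TZVP//B3LYP-D3(BJ)/def2-SVP the barrier, counted from the reactant at its lowest located minimum, falls by 6.9 kcal/mol; both barriers are in electronic energy in the gas phase. Now keep the basis set of the optimisation and change the functional: from B3LYP-D3(BJ)/def2-SVP to ωB97X-D/def2-SVP//B3LYP-D3(BJ)/def2-SVP the barrier, counted from the reactant at its lowest located minimum, rises by 6.3 kcal/mol; both barriers are in electronic energy in the gas phase.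

What are the barriers themselves, beginning where the structures were optimised and taking the others in the same order? The barrier in electronic energy above the reactant at its lowest located minimum in the gas phase, always with the saddle point and the minima on both sides as optimised at B3LYP-D3(BJ)/def2-SVP, comes to 35.7 kcal/mol at B3LYP-D3(BJ)/def2-SVP, 32.8 kcal/mol at B3LYP-D3(BJ)/6-31G(d), 28.8 kcal/mol at B3LYP-D3(BJ)/def2-TZVP and 42.0 kcal/mol at ωB97X-D/def2-SVP.

Now the reaction energies, where you compare the two minima and leave the saddle point aside. For the sulfinate and the sulfone, the calculation arrives at a reaction energy of 1.1 kcal/mol at B3LYP-D3(BJ)/def2-SVP in the gas phase, in electronic energy, between the reactant and the product, each at its lowest located minimum. Next comes a reaction energy of -2.6 kcal/mol at B3LYP-D3(BJ)/6-31G(d)//B3LYP-D3(BJ)/def2-SVP in the gas phase, in electronic energy, between the reactant and the product, each at its lowest located minimum. Then you have a reaction energy of -11.8 kcal/mol at B3LYP-D3(BJ)/def2-TZVP//B3LYP-D3(BJ)/def2-SVP in the gas phase, in electronic energy, between the reactant and the product, each at its lowest located minimum. The fourth entry for this pair of structures is a reaction energy of 0.4 kcal/mol at ωB97X-D/def2-SVP//B3LYP-D3(BJ)/def2-SVP in the gas phase, in electronic energy, between the reactant and the product, each at its lowest located minimum.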